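How high is the barrier of the step `C[C-:7](N)/[NH+:1]=[CH:6]/N.[CH4:9]>>C[CH:7](N)[NH:1][CH:6](N)[CH3:9]`, and what margin belongs on a further step of its class? In the first reactant, C7 carries a methyl group, an amino group and a formal negative charge; next to it stands N1, which carries one hydrogen and a formal positive charge, and C6 beyond N1 carries one hydrogen and a second amino group. The bonds that change in this step: a carbon-carbon bond forms, a carbon-hydrogen bond forms, a carbon-hydrogen bond breaks and a carbon-nitrogen double bond becomes a single bond; the members of its class, steps that start from two molecules, drawn from a public data set and recomputed here, share this pattern. Of a structure only the changing bonds, and which of them have an atom in common, decide on membership; 9 non-hydrogen atoms is the largest member's size. The first molecule is an open chain, C7 to N1 to C6, and its two opposite formal charges on neighbouring atoms leave it neutral overall. N1 is drawn with a single bond to C7 and a double bond to C6. The second molecule is methane: C9 with four hydrogens, one of them H9. Both atoms of the C9-H9 bond react, and C9-H9 breaks. H9 becomes bonded to C7, the negatively charged carbon, where C7-H9 forms. C9 becomes bonded to C6, the carbon at the other end of the chain, where C6-C9 forms. The product is one open chain with no formal charge: C7 bears a methyl group, an amino group and the former H9; C6 bears a hydrogen, an amino group and the new methyl group built on C9; N1 bears one hydrogen and has single bonds to both carbons. Measured from the separated molecules, the two barriers share one level, B3LYP-D3(BJ)/def2-SVP, which also gave geometries and harmonic frequencies; each gas counts as ideal, 1 atm, 298.15 K; in this class two molecules meet at the saddle point. Three terms lead from the electronic barrier to the free energy of activation: zero-point energy, thermal enthalpy, and minus the temperature times the entropy, each as a change. This step's barrier: 28.1 kcal/mol in electronic energy, 35.9 kcal/mol in free energy; the correction is +7.8 kcal/mol. The entropy term alone comes to +9.6 kcal/mol: at the saddle point two molecules move as one unit, and free motion has turned into vibration. Four in five of 47 counted steps of the class show a correction from +8.0 kcal/mol to +11.7 kcal/mol, median +9.7 kcal/mol; this step's correction lies under that range. An estimate for a further step of the class: its electronic barrier and 9.7 kcal/mol on top, give or take 2.0 kcal/mol; at least four counted steps in five bear that out. For this step the sum is 37.8 kcal/mol, the computed barrier 35.9 kcal/mol: a gap of 1.9 kcal/mol, inside the margin; the margin is the longer of that range's two sides from the median, so a step beyond the end nearer the median can still lie inside it.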